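Notes to self on this step: `C1CC1[N+:8](=[CH2:9])[O-:4].CN(C)/[CH:7]=[CH:2]/C#N>>CN(C)[C@H:7]1[CH2:9][N:8](C2CC2)[O:4][C@@H:2]1C#N`.

The forecaster thought of a strongly polarized alkene on seeing these structures. It reasoned that the dimethylamino group would push electron density onto C2 and leave C7 electrophilic. It also reasoned that the cyano group would stabilize negative charge at C2 in the transition state.

The step drawn here, read from left to right, is a 1,3-dipolar cycloaddition of a nitrone to an alkene. Partner A is `[CH2:9]=[N+:8]([O-:4])C1CC1`, which bears O4, N8 and C9, and partner B is `CN(C)/[CH:7]=[CH:2]/C#N`, which bears C2 and C7.

Reading the drawing: N8 carries the cyclopropyl ring and a formal positive charge, O4 carries the formal negative charge, and C9 is a methylene end double-bonded to N8. In partner B, C7 bears the dimethylamino group, C2 bears the cyano group, and the two are joined by a double bond. The product has a five-membered ring made of O4, N8, C9, C7 and C2, so C9-C7 and O4-C2 are the two bonds that form. C9-N8 drops to a single bond, and C7-C2 drops to a single bond.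

The forecaster judged the nitrone oxygen to be the nucleophilic end and the nitrone carbon to be the electrophilic end. It reasoned, mistakenly, that the polarization of the alkene would pair O4 with C2 and C9 with C7, when polarity alone would in fact pair O4 with C7 and C9 with C2. It expected an asynchronous transition state, with C9-C7 forming well ahead of O4-C2. The forecaster pictured a concerted but polar step between an unactivated nitrone carbon and a donor-substituted alkene, and it guessed the barrier from that picture. It expected C9-C7 to be the shorter of the two distances at the transition state, and it expected O4-C2 to be the longer. It reasoned that both distances would stay above their final lengths, and it judged that the transition state would be early.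

Over to the calculation. Energies are given in electronic energy at ωB97X-D/def2-TZVP//B3LYP-D3(BJ)/def2-SVP in the gas phase and a barrier is counted from the complex of the two partners, unless something else is named. The two ends of the path come with a reaction energy of -3.1 kcal/mol between the minima at the two ends of the path, in electronic energy at ωB97X-D/def2-TZVP//B3LYP-D3(BJ)/def2-SVP in the gas phase. The climb appears first as an 18.1 kcal/mol barrier above the separated molecules, in electronic energy at B3LYP-D3(BJ)/def2-SVP in the gas phase. The figure to carry forward is a 33.0 kcal/mol barrier above the complex of the two partners, in electronic energy at ωB97X-D/def2-TZVP//B3LYP-D3(BJ)/def2-SVP in the gas phase. The blind forecast of 15.0 kcal/mol for the barrier in electronic energy above the complex of the two partners at ωB97X-D/def2-TZVP//B3LYP-D3(BJ)/def2-SVP in the gas phase was 18.0 kcal/mol too low.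

Bending each partner into its shape for the crossing has a price. The electronic distortion energy of partner B at B3LYP-D3(BJ)/def2-SVP in the gas phase, 20.7 kcal/mol, is larger than that of partner A, 18.4 kcal/mol. Against that price stands an electronic interaction energy of -20.9 kcal/mol between the two distorted partners at the transition state at B3LYP-D3(BJ)/def2-SVP in the gas phase.

Now the geometry. The transition state is endo, and its reacting atoms form a ring of five atoms. The carbon-carbon bond finishes with a C9-C7 distance of 1.55 Å at the product end of the path, and the transition state has a C9-C7 distance of 1.88 Å at the transition state. The forecast of 2.15 Å for C9-C7 was 0.27 Å too long. On the oxygen side the ring closes with an O4-C2 distance of 1.43 Å at the product end of the path, from an O4-C2 distance of 2.26 Å at the transition state. The forecast of 2.55 Å for O4-C2 was 0.29 Å too long.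

The path has a single stage, and the transition state carries a single imaginary frequency of 430i cm-1. Inside that mode, C9-C7 makes up 80% of the stretching of the two forming bonds in the imaginary mode, and O4-C2 makes up 20% of the stretching of the two forming bonds in the imaginary mode.

Bonding next. Bond orders are Wiberg bond orders in the IAO basis and charges are IAO charges, at B3LYP-D3(BJ)/def2-SVP. The two new bonds show a C9-C7 bond order of 0.59 at the transition state and an O4-C2 bond order of 0.29. Elsewhere in the ring the transition state has a C9-N8 bond order of 1.22, a C7-C2 bond order of 1.25 and an N8-O4 bond order of 1.29. Partner A has given up 0.07 e of charge at the transition state, and partner B has taken up 0.07 e of charge at the transition state.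

Now the progress of the new bonds. C9-C7 stands at 62% of its change in bond order at the transition state, and O4-C2 stands at 30% of its change in bond order. C9-C7 is further along than O4-C2 at the transition state. The step carries a synchronicity of 0.66 at the transition state. On average the two forming bonds stand at 46% of their change in bond order at the transition state. The blind forecast that the transition state would be early does not hold: the transition state is central.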